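Both reactions start from the same small molecule, `CC#[N+][O-]`, and both build a ring by the same change of bonds at a carbon-sulfur double bond. The hydrogen member is drawn as `C[C:1]#[N+:5][O-:2].c1ccc([C:9](c2ccccc2)=[S:4])cc1>>C[C:1]1=[N:5][O:2][C:9](c2ccccc2)(c2ccccc2)[S:4]1`. C1 bears a methyl group and is bonded to N5, which carries O2; the other partner supplies the thiocarbonyl carbon C9 and its sulfur S4. Two bonds form: C1-S4 joins one end of the small molecule to sulfur, and O2-C9 joins its other end to carbon. S4-C9 drops to a single bond, and C1-N5 drops from a triple to a double bond. The atoms C1, N5, O2, C9 and S4 end up in one ring of five atoms, and C9 then holds two aryl rings, O2 and S4.

The second reaction differs in one group: `O=[N+]([O-])c1ccc([C:9](=[S:4])c2ccccc2)cc1` carries a nitro group where `[S:4]=[C:9](c1ccccc1)c1ccccc1` carries a hydrogen, at the para position of one phenyl ring. That group stands on no atom that gains a bond and on no atom next to one. It lies across the ring from the carbon attached to C9. What does a group at this distance do to the barrier? Does it touch O2-C9, the new bond at the carbon that bears the changed ring? Does it touch C1-S4, at the sulfur end? And where does the step end in each case?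

Energies are given in electronic energy at ωB97M-V/def2-TZVP//B3LYP-D3(BJ)/def2-SVP in the gas phase, unless something else is named, and a barrier is counted from the separated molecules. In the calculation, from the hydrogen member to the nitro member the barrier in electronic energy above the separated molecules at ωB97M-V/def2-TZVP//B3LYP-D3(BJ)/def2-SVP in the gas phase goes down by 1.3 kcal/mol, from 5.5 kcal/mol to 4.2 kcal/mol.

Next come the transition states. In each member the reacting atoms form a ring of five atoms there. The bond orders are of Wiberg's kind, in the IAO basis, at B3LYP-D3(BJ)/def2-SVP. The changed ring hangs on C9. The bond to ask about next is O2-C9. The optimised structure of the hydrogen member has an O2-C9 distance of 2.49 Å at the transition state of the hydrogen member. The nitro member has an O2-C9 distance of 2.46 Å at the transition state of the nitro member. Then comes the other new bond, C1-S4, and the question of how the two forming bonds share their change. The two members are about the same in the C1-S4 distance, the mean share of their change in bond order that the two forming bonds have made and the synchronicity, all at the transition state. Where on the path does each saddle point stand? The transition state is early in both members.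

What remains is the end of the step, the finished ring. Computed over the whole step, the reaction energy in electronic energy between the separate, relaxed molecules of the two sides at ωB97M-V/def2-TZVP//B3LYP-D3(BJ)/def2-SVP in the gas phase for the hydrogen member, -42.4 kcal/mol, and that for the nitro member, -43.2 kcal/mol, are about the same. A second pair of barriers completes the comparison, and the barrier in electronic energy above the separated molecules at B3LYP-D3(BJ)/def2-SVP in the gas phase for the hydrogen member, 0.7 kcal/mol, is higher than that for the nitro member, -0.5 kcal/mol.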